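Start with the groups on the reacting atoms, as drawn: `C[Si](C)(C)O[C:10](=[CH:2]/[CH:4]=[CH2:11])/[CH:3]=[CH:9]\[CH3:5]>>C[Si](C)(C)O[C:10](/[CH:2]=[CH:4]\[CH3:11])=[CH:3]/[CH:9]=[CH2:5]`. As drawn, from left to right, this step is a [1,7]-sigmatropic hydrogen shift.

What sits on those atoms? C5 is a methyl carbon at one end of the chain, bonded to C9 and bearing H5 and two further hydrogens. C11 is a methylene carbon at the other end, doubly bonded to C4. And the substituent? C10 carries an oxygen, and that oxygen carries a trimethylsilyl group.

How are these atoms linked? Walk along the chain from C5: C9, C3, C10, C2, C4, C11. You have counted seven carbons in a row, with C10 in the middle, and C2, C3, C4 and C9 each bear one hydrogen. The reactant has three double bonds: C9-C3, C10-C2 and C4-C11.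

Which bonds change? H5-C5 breaks and H5-C11 forms. Between those two ends, every bond of the chain changes its order. C5-C9 rises to a double bond, C3-C10 rises to a double bond, and C2-C4 rises to a double bond. C9-C3 drops to a single bond, C10-C2 drops to a single bond, and C4-C11 drops to a single bond.

What is new in the product? C11 now bears three hydrogens and is the methyl end, while C5 bears two and is the methylene end. Remove the labels and you find the same structure on both sides.

On geometries from B3LYP-D3(BJ)/def2-SVP throughout: electronic energies in the gas phase, with barriers from the reactant at its lowest located minimum. This step's barrier is 23.0 kcal/mol at B3LYP/def2-SVP and 22.3 kcal/mol at B3LYP-D3(BJ)/def2-SVP: it moves by -0.7 kcal/mol. Among the 210 steps of its class computed alike the median move is -2.5 kcal/mol; between -4.8 kcal/mol and -1.0 kcal/mol lie eight of ten: this step lies over the upper end of that span. A next step of this class computed alike: its barrier at B3LYP/def2-SVP plus the class's median, give or take 2.3 kcal/mol, is what to expect at B3LYP-D3(BJ)/def2-SVP: it held in eight of ten or more of these steps. For this step too the sum came within the allowance: 20.5 kcal/mol, 1.8 kcal/mol from its barrier at B3LYP-D3(BJ)/def2-SVP; that allowance is the span's longer side: a step can lie beyond the nearer end of the span and within the allowance; without the median added the miss is 0.7 kcal/mol; this step is itself among the 210 steps counted.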